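Before any energy is trusted, what do the structures as drawn say? In the reactant `[H]/N=[C:9](\C)[CH:5](C)[C-:6]=[NH2+:7]`, C5 is a carbon with one hydrogen and a methyl group. It is bonded on one side to the imine carbon C9, which carries a methyl group and a doubly bonded nitrogen with one hydrogen, and on the other side to C6. C6 is drawn with a negative formal charge and has only two neighbours, C5 and N7. N7 is drawn positive, bears two hydrogens and is doubly bonded to C6.

What has to change to reach the product `[H]/N=[C:9](C)/[C:6]([NH2:7])=[CH:5]/C`? There C9 sits on C6, and C5 keeps its methyl group and its hydrogen. The whole imine group therefore moves from one carbon to the adjacent one: C6-C9 forms, and C9-C5 breaks. As drawn, C6-N7 drops to a single bond, leaving an uncharged amino group, and C6-C5 rises to a double bond. At the saddle point C5, C6 and C9 make a three-membered ring of reacting atoms, and N7 lies outside it.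

How high is the saddle point, and by which convention is that counted? For everything below, the level is B3LYP-D3(BJ)/def2-SVP in the gas phase and the energies are given in electronic energy, unless something else is named; a barrier is counted from the minimum at the reactant end of the path. The saddle point and the minima on both sides were optimised at that level only; each other level is a single point on those structures.

A sceptic then asks how the barrier differs from one level to another. What happens at the level without the dispersion term? Here going from B3LYP-D3(BJ)/def2-SVP to B3LYP/def2-SVP//B3LYP-D3(BJ)/def2-SVP, in electronic energy in the gas phase, moves the barrier, counted from the minimum at the reactant end of the path, by 0.1 kcal/mol, which counts as about the same. What of the next level? In the calculation, going from B3LYP-D3(BJ)/def2-SVP to M06-2X/def2-TZVP//B3LYP-D3(BJ)/def2-SVP, in electronic energy in the gas phase, moves the barrier, counted from the minimum at the reactant end of the path, by 1.0 kcal/mol, which counts as about the same. And the third? For this one, going from B3LYP-D3(BJ)/def2-SVP to ωB97M-V/def2-TZVP//B3LYP-D3(BJ)/def2-SVP, in electronic energy in the gas phase, raises the barrier, counted from the minimum at the reactant end of the path, by 3.3 kcal/mol.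

Which barriers stand behind these shifts? In the same order of levels, keeping the structures of the saddle point and of the minima on both sides as B3LYP-D3(BJ)/def2-SVP gave them, the barrier in electronic energy above the minimum at the reactant end of the path in the gas phase is 28.1 kcal/mol at B3LYP-D3(BJ)/def2-SVP, 28.0 kcal/mol at B3LYP/def2-SVP, 29.1 kcal/mol at M06-2X/def2-TZVP and 31.4 kcal/mol at ωB97M-V/def2-TZVP.

What remains is the energy between the two ends of the path. The geometry's own level yields a reaction energy of -37.8 kcal/mol in electronic energy between the minima at the two ends of the path at B3LYP-D3(BJ)/def2-SVP in the gas phase. Next comes a reaction energy of -38.2 kcal/mol in electronic energy between the minima at the two ends of the path at B3LYP/def2-SVP//B3LYP-D3(BJ)/def2-SVP in the gas phase. The third entry is a reaction energy of -35.8 kcal/mol in electronic energy between the minima at the two ends of the path at M06-2X/def2-TZVP//B3LYP-D3(BJ)/def2-SVP in the gas phase. The series closes with a reaction energy of -33.6 kcal/mol in electronic energy between the minima at the two ends of the path at ωB97M-V/def2-TZVP//B3LYP-D3(BJ)/def2-SVP in the gas phase.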